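Start with the drawing, since it is the one thing that needs no calculation: `COC(=O)[C@H:4](C(C)C)[C:3](=O)[N:9]=[N+:7]=[N-:2]>>COC(=O)[C@H:4](C(C)C)[N:9]=[C:3]=O.[N:7]#[N:2]`. C4 carries a hydrogen, an isopropyl group and an ester group. C4 is also joined to the carbonyl carbon C3, and C3 holds a chain of three nitrogens, N9, N7 and N2. As drawn, from left to right, this step is a Curtius rearrangement.

What must change? Comparing the two sides, C4-C3 breaks, C4-N9 forms, N9-N7 breaks and C3-N9 rises to a double bond. N7 and N2 leave as dinitrogen, and the carbon skeleton stays behind as an isocyanate.

How high should the climb be, judging from the structures alone? The forecaster reasoned that C4 would be partly positive while bridging C3 and N9. It reasoned that the isopropyl group should help and the ester group should hinder, and it judged C4 an ordinary secondary carbon. The forecaster expected the loss of dinitrogen in the same motion to keep the barrier down, since the new triple bond and the growing carbon-nitrogen double bond should pay for the nitrogen-nitrogen bond that breaks.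

And the balance of the whole step? The forecaster reasoned that the strong triple bond of dinitrogen would govern it, with the stable isocyanate adding to the gain. It reasoned that a weak nitrogen-nitrogen bond and a carbon-carbon bond would be traded for a carbon-nitrogen bond and extra nitrogen-nitrogen bond order, and it expected a downhill step.

Before any number can mean anything, its terms have to be fixed. Unless something else is named, an energy here is an electronic energy at ωB97M-V/def2-TZVP on geometries from B3LYP-D3(BJ)/def2-SVP in the gas phase, and a barrier is counted from the reactant at its lowest located minimum.

So how high is the saddle point? The calculation arrives at a barrier of 26.8 kcal/mol in electronic energy above the reactant at its lowest located minimum at ωB97M-V/def2-TZVP//B3LYP-D3(BJ)/def2-SVP in the gas phase. The blind forecast of 27.0 kcal/mol for the barrier in electronic energy above the reactant at its lowest located minimum at ωB97M-V/def2-TZVP//B3LYP-D3(BJ)/def2-SVP in the gas phase came out 0.2 kcal/mol too high, which counts as a hit.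

A sceptic asks next how much of that figure belongs to the method. Keeping the structures of the saddle point and of the minima on both sides as B3LYP-D3(BJ)/def2-SVP gave them, the barrier in electronic energy above the reactant at its lowest located minimum in the gas phase is 34.8 kcal/mol at B3LYP-D3(BJ)/def2-SVP, 29.2 kcal/mol at B3LYP-D3(BJ)/def2-TZVP, 31.4 kcal/mol at M06-2X/6-31G(d), 39.9 kcal/mol at PBE0-D3(BJ)/def2-SVP and 26.8 kcal/mol at ωB97M-V/def2-TZVP.

Each of these can be set against the level that supplied the geometries. Going from B3LYP-D3(BJ)/def2-SVP to B3LYP-D3(BJ)/def2-TZVP//B3LYP-D3(BJ)/def2-SVP, in electronic energy in the gas phase, lowers the barrier, counted from the reactant at its lowest located minimum, by 5.6 kcal/mol. Going from B3LYP-D3(BJ)/def2-SVP to M06-2X/6-31G(d)//B3LYP-D3(BJ)/def2-SVP, in electronic energy in the gas phase, lowers the barrier, counted from the reactant at its lowest located minimum, by 3.4 kcal/mol. Going from B3LYP-D3(BJ)/def2-SVP to PBE0-D3(BJ)/def2-SVP//B3LYP-D3(BJ)/def2-SVP, in electronic energy in the gas phase, raises the barrier, counted from the reactant at its lowest located minimum, by 5.1 kcal/mol.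

What of a surrounding medium, with the geometries left alone? The first model answers this way: going from the gas phase to a conductor-like polarizable continuum model of acetonitrile at B3LYP-D3(BJ)/def2-SVP, in electronic energy, lowers the barrier, counted from the reactant at its lowest located minimum, by 1.1 kcal/mol. A second treatment of that medium has to be checked as well: going from the gas phase to the SMD (solvation model based on density) continuum model of acetonitrile at B3LYP-D3(BJ)/def2-SVP, in electronic energy, moves the barrier, counted from the reactant at its lowest located minimum, by 0.4 kcal/mol, which counts as about the same. The other medium also comes in two treatments, and the first reads like this in the calculation: going from the gas phase to a conductor-like polarizable continuum model of toluene at B3LYP-D3(BJ)/def2-SVP, in electronic energy, moves the barrier, counted from the reactant at its lowest located minimum, by 0.5 kcal/mol, which counts as about the same. The second remains to be asked: going from the gas phase to the SMD (solvation model based on density) continuum model of toluene at B3LYP-D3(BJ)/def2-SVP, in electronic energy, moves the barrier, counted from the reactant at its lowest located minimum, by 0.1 kcal/mol, which counts as about the same.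

One question is left: where does the step lead?

The path ends with a reaction energy in electronic energy between the minima at the two ends of the path at ωB97M-V/def2-TZVP//B3LYP-D3(BJ)/def2-SVP in the gas phase that comes to -55.9 kcal/mol. The geometry's own level gives a reaction energy in electronic energy between the minima at the two ends of the path at B3LYP-D3(BJ)/def2-SVP in the gas phase that comes to -47.6 kcal/mol. The separated molecules give a reaction energy in electronic energy between the separate, relaxed molecules of the two sides at ωB97M-V/def2-TZVP//B3LYP-D3(BJ)/def2-SVP in the gas phase that comes to -55.9 kcal/mol. The blind forecast of -20.0 kcal/mol for the reaction energy in electronic energy between the separate, relaxed molecules of the two sides at ωB97M-V/def2-TZVP//B3LYP-D3(BJ)/def2-SVP in the gas phase came out 35.9 kcal/mol too high.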